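Notes to self. Start with what sits where in `C/[CH:7]=[CH:4]/[CH:8]=[CH:3]/Cl.c1cc(C[CH:5]=[O:2])co1>>C[C@@H:7]1[CH:4]=[CH:8][C@H:3](Cl)[C@H:5](Cc2ccoc2)[O:2]1`. The two ends of the four-carbon chain are C7 and C3: C7 carries a methyl group, C3 carries the chlorine, and C4 and C8 between them bear only hydrogen. In the aldehyde, C5 is the carbonyl carbon, double-bonded to O2, and it carries a methylene group leading to a five-membered ring with one oxygen. That five-membered ring looks the same on both sides of the arrow.

The step drawn here, read from left to right, is a hetero-Diels-Alder reaction of a diene with a heterodienophile.

Comparing the two sides: C3-C5 forms and C7-O2 forms, so a ring of six atoms closes in the product, running O2, C5, C3, C8, C4, C7. C5-O2 drops to a single bond, C4-C7 and C3-C8 each drop to a single bond, and C8-C4 rises to a double bond. In the product, the chlorine-bearing C3 is bonded to C5 and the methyl-bearing C7 to O2.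

The structures all come from one level: the saddle point and the minima on both sides were optimised at B3LYP-D3(BJ)/def2-SVP. At that saddle point the reacting atoms form a ring of six atoms, and the shape is endo. Every other level below is a single point on those same structures.

Open questions: how high is the barrier at the geometry's own level, what is the reaction energy there, and how far do these numbers differ at the other levels?

Convention for these notes: unless something else is named, barriers are counted from the separated molecules and given in electronic energy, in the gas phase, at B3LYP-D3(BJ)/def2-SVP. For this step the calculation finds a barrier that comes to 14.9 kcal/mol in electronic energy above the separated molecules at B3LYP-D3(BJ)/def2-SVP in the gas phase. Its counterpart for the whole step is a -28.8 kcal/mol reaction energy in electronic energy between the separate, relaxed molecules of the two sides at B3LYP-D3(BJ)/def2-SVP in the gas phase.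

Now keep the functional and swap the basis set, which brings in B3LYP-D3(BJ)/def2-TZVP. The single point there yields a barrier that comes to 19.6 kcal/mol in electronic energy above the separated molecules at B3LYP-D3(BJ)/def2-TZVP//B3LYP-D3(BJ)/def2-SVP in the gas phase. For the whole step it comes with a -22.0 kcal/mol reaction energy in electronic energy between the separate, relaxed molecules of the two sides at B3LYP-D3(BJ)/def2-TZVP//B3LYP-D3(BJ)/def2-SVP in the gas phase. With B3LYP-D3(BJ)/def2-SVP as the reference, B3LYP-D3(BJ)/def2-TZVP//B3LYP-D3(BJ)/def2-SVP gives a barrier, counted from the separated molecules, that is 4.7 kcal/mol higher, in electronic energy in the gas phase.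

Next comes another functional on the basis set of the geometry, ωB97X-D/def2-SVP. This single point delivers a barrier that comes to 18.7 kcal/mol in electronic energy above the separated molecules at ωB97X-D/def2-SVP//B3LYP-D3(BJ)/def2-SVP in the gas phase. The whole step carries a -33.5 kcal/mol reaction energy in electronic energy between the separate, relaxed molecules of the two sides at ωB97X-D/def2-SVP//B3LYP-D3(BJ)/def2-SVP in the gas phase. With B3LYP-D3(BJ)/def2-SVP as the reference, ωB97X-D/def2-SVP//B3LYP-D3(BJ)/def2-SVP gives a barrier, counted from the separated molecules, that is 3.8 kcal/mol higher, in electronic energy in the gas phase. Outside that comparison, for steps of this kind the more reliable ωB97M-V/def2-TZVP puts the reaction energy about 8 kcal/mol lower than B3LYP-D3(BJ)/def2-TZVP does, which would make it about -30 kcal/mol for this step. ωB97M-V/def2-TZVP also gives this step a barrier of 20.9 kcal/mol.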